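`C[Si-:5](C)[S@@H+:2]CCc1c(F)c(F)c(F)c(F)c1F>>C[SiH:5](C)[S:2]CCc1c(F)c(F)c(F)c(F)c1F`

`C[Si-:5](C)[S@@H+:2]CCc1cc(F)cc(F)c1>>C[SiH:5](C)[S:2]CCc1cc(F)cc(F)c1`

The pair shown is made of two reactions of a single class: each time, from left to right as drawn, a shift of a hydrogen from sulfur to silicon in the Lewis adduct of a silylene with a single thiol molecule, the second half of the insertion into the S-H bond, computed in the gas phase.

Both reactions have the same three reacting atoms: Si5, S2 and H2. On the left-hand side of each stands a single molecule in which Si5, bearing two methyl groups and a formal negative charge, is bonded to S2, which bears a formal positive charge, the hydrogen H2 and a two-carbon chain ending in an aryl ring. On the right-hand side stands a single neutral molecule, with both formal charges gone; Si5 has four bonds there and S2 has two. The right-hand side has the Si5-H2 bond, which the left-hand side lacks, and the S2-H2 bond is gone. The one group that differs between the two reactions is the aryl ring at the end of the chain. In the pentafluorophenyl member, fluorine stands on each of the five ring carbons that do not bear the chain. In the 3,5-difluorophenyl member, fluorine stands on two ring carbons, each separated by one ring carbon from the carbon bearing the chain, and hydrogen stands on the other three. On both sides of both reactions, two methylene carbons separate this ring from S2: it stands on no atom whose bonds change, and next to none.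

Reactants and products keep the structures optimised at B3LYP-D3(BJ)/def2-SVP, where their harmonic frequencies are computed as well; two reaction energies within 1.0 kcal/mol of each other are too close to call; otherwise the more negative one is named as the lower; for both members the reaction energy is taken between the reactant and the product, each at its lowest located minimum, right-hand side less left-hand side; the four reaction energies are computed at B3LYP-D3(BJ)/def2-SVP for the gas phase; each free energy is that of ideal gases at 1 atm and 298.15 K.

The pentafluorophenyl member's reaction energy in electronic energy amounts to -55.2 kcal/mol, the 3,5-difluorophenyl member's to -54.7 kcal/mol: a difference of 0.5 kcal/mol, too close to call.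

The reaction energies in free energy are -53.3 kcal/mol (the pentafluorophenyl member) and -52.0 kcal/mol (the 3,5-difluorophenyl member): a difference of 1.3 kcal/mol, and the pentafluorophenyl member lies lower.

The 3,5-difluorophenyl member's reaction energy less the pentafluorophenyl member's equals the energy of an exchange on paper, in which the 3,5-difluorophenyl member's reaction runs forwards and the pentafluorophenyl member's backwards.

The shifts from electronic energy to free energy are +1.9 kcal/mol (the pentafluorophenyl member) and +2.7 kcal/mol (the 3,5-difluorophenyl member); the difference was +0.5 kcal/mol and becomes +1.3 kcal/mol: a change of 0.8 kcal/mol.

In this class, where 123 pairs of 117 reactions are counted, the median shift of a reaction energy is 1.2 kcal/mol in size, the median change of a difference 0.6 kcal/mol; eight in ten differences change by 1.3 kcal/mol or less; of 60 pairs with a lower member in electronic energy, that member is still the lower in free energy in 30, the other one in none, and the call is too close in 30; the pairs counted for the class include this pair.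

Looking ahead to the next pair of this class, the difference in electronic energy is kept as the estimate in free energy, with 1.3 kcal/mol either way covering eight cases out of ten; in 30 of the 60 ranked pairs the lower member stays the same; for a single reaction energy the median shift is 1.2 kcal/mol: at least twice a difference's 0.6 kcal/mol; the 1.3 kcal/mol reflects how the differences scatter, not how accurate the harmonic treatment is.

The rule, applied to this pair, misses by 0.8 kcal/mol, within the 1.3 kcal/mol allowed; the call is too close in electronic energy; in free energy the lower reaction energy belongs to the pentafluorophenyl member.

How often such an estimate holds was counted on some computed cases of the class; for further cases it may hold less often.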